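What sits on the reacting atoms? The reaction as drawn is `CO[C:5]([O:3][CH2:8][C:1](c1ccc(C#N)cc1)=[CH2:9])=[S:2]>>CO[C:5](=[O:3])[S:2][CH2:9][C:1](c1ccc(C#N)cc1)=[CH2:8]`.

The step drawn here, read from left to right, is a [3,3] rearrangement of an O-allylic thiono compound to the S-allylic thiolo compound, drawn as one step.

In the reactant, C5 carries a methoxy group, a double bond to S2 and a single bond to O3. On its other side, O3 is joined to the methylene carbon C8, and C8 is joined to C1. C1 bears an aryl ring with a cyano group para to C1, and a double bond ties C1 to the methylene end C9.

What are the two molecules? The reactant is a thionocarbonate ester, with a methyl group on one single-bonded oxygen and an allylic chain on the other. The product is a thiolcarbonate ester, with its allylic chain on sulfur.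

Which bonds change? S2-C9 forms and O3-C8 breaks. C5-O3 rises to a double bond, and S2-C5 drops to a single bond. C8-C1 rises to a double bond, and C1-C9 drops to a single bond.

What becomes of the two methylene carbons? Their roles are exchanged: C9 is the one bound to the heteroatom in the product, and C8 is the methylene end of its double bond.

What shape do the reacting atoms take at the saddle point? They form a ring of six atoms, a chair.

As its zero a barrier has the reactant at its lowest located minimum; the barriers told here are electronic energies, all at B3LYP-D3(BJ)/def2-SVP; the structures are the gas-phase ones throughout, and a solvent model is laid on them in single-point calculations.

For this step the calculation gives a barrier of 26.4 kcal/mol in the gas phase and of 24.8 kcal/mol in a conductor-like polarizable continuum model of acetonitrile, and the shift is -1.6 kcal/mol.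

Among the steps counted for the class, 367 in all, the median of the shifts is -1.6 kcal/mol, and -2.5 kcal/mol to -0.5 kcal/mol is the span of eight in ten; this step is one of the counted; it lies within that span.

If a further step of this class is in question, take 1.6 kcal/mol off the value in the gas phase, and the result estimates that step's barrier in the conductor-like model of acetonitrile, in most cases within 1.1 kcal/mol (so far does the span reach from its median); the margin is as wide as the shift scatters in the class and says nothing of a model's accuracy; with 1.1 kcal/mol of margin on 1.6 kcal/mol, eight cases of ten share the sign of the shift, while its size runs from -2.5 kcal/mol to -0.5 kcal/mol.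

For the step at hand, 26.4 kcal/mol less 1.6 kcal/mol gives 24.8 kcal/mol, the very value computed in the conductor-like model of acetonitrile, to the tenth; without the 1.6 kcal/mol of the rule the gap is 1.6 kcal/mol.

How often such an estimate holds was counted on some computed cases of the class; for further cases it may hold less often.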